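Bonds to make, read off `[CH:4]#[N+:6][S-:5]` and `C[C:2](C)=[CH:7]C1CC1`: C4 and S5 each need a new bond to carbon, and C2 and C7 are the carbons on offer. No bond breaks as drawn. I look at the three-atom chain. C4 is joined to N6 by a triple bond, N6 carries the plus charge and S5 the minus charge. I look at the partner. C2 holds two methyl groups. C7 holds one hydrogen and the cyclopropyl ring. A double bond joins these two carbons. Each end of the chain has to reach one end of that double bond, and I count exactly two ways to pair them.

I write the fork down. The methyl-bearing carbon at sulfur path is `[CH:4]#[N+:6][S-:5].C[C:2](C)=[CH:7]C1CC1>>C[C:2]1(C)[S:5][N:6]=[CH:4][C@H:7]1C1CC1`. There C4-C7 forms and S5-C2 forms, and the product is `CC1(C)SN=C[C@H]1C1CC1`. The methyl-bearing carbon at carbon path is `[CH:4]#[N+:6][S-:5].C[C:2](C)=[CH:7]C1CC1>>C[C:2]1(C)[CH:4]=[N:6][S:5][C@H:7]1C1CC1`. There C4-C2 forms and S5-C7 forms, and the product is `CC1(C)C=NS[C@H]1C1CC1`.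

Each product is a five-membered ring with N6 between C4 and S5. On either path C7-C2 drops to a single bond. In both rings C4 and N6 are drawn with a double bond, and the two formal charges are gone. The pairing is the difference: the two methyl groups end up next to sulfur in one ring and next to the carbon C4 in the other.

Three things are open. How far have the new bonds come at each transition state? How high is each barrier? Do the two barriers lie apart?

I begin with the methyl-bearing carbon at sulfur path and fix my yardstick: by bond order is meant the Wiberg bond order in the IAO basis, at B3LYP-D3(BJ)/def2-SVP. C4-C7 has covered 30% of the way to its product bond order at the transition state of the methyl-bearing carbon at sulfur path, and S5-C2 has covered 21% of the way to its product bond order. Now I take the methyl-bearing carbon at carbon path, with the other pairing of atoms. C4-C2 has covered 31% of the way to its product bond order at the transition state of the methyl-bearing carbon at carbon path, and S5-C7 has covered 22% of the way to its product bond order. Where do these two saddle points sit on the road from the starting pair to the ring? The transition state is early in both paths.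

I commit to that and move on to energy. Unless something else is named, an energy here is an electronic energy at ωB97M-V/def2-TZVP on geometries from B3LYP-D3(BJ)/def2-SVP in the gas phase, and a barrier is counted from the separated molecules. Now the height of each saddle point. The barrier in electronic energy above the separated molecules at ωB97M-V/def2-TZVP//B3LYP-D3(BJ)/def2-SVP in the gas phase on the methyl-bearing carbon at sulfur path, 11.2 kcal/mol, and that on the methyl-bearing carbon at carbon path, 11.9 kcal/mol, are about the same. How wide is the gap between them? The barrier in electronic energy above the separated molecules at ωB97M-V/def2-TZVP//B3LYP-D3(BJ)/def2-SVP in the gas phase of the methyl-bearing carbon at carbon path and that of the methyl-bearing carbon at sulfur path lie 0.7 kcal/mol apart, which counts as about the same. Is there a verdict on the fork? The methyl-bearing carbon at sulfur path and the methyl-bearing carbon at carbon path lie too close to name a winner.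

Do the two saddle points differ in how their bonds have moved? The two paths are about the same in the mean share of their change in bond order that the two forming bonds have made and the synchronicity, all at the transition state.

I turn to the far ends of the paths, the two rings. The reaction energy in electronic energy between the separate, relaxed molecules of the two sides at ωB97M-V/def2-TZVP//B3LYP-D3(BJ)/def2-SVP in the gas phase on the methyl-bearing carbon at sulfur path, -52.2 kcal/mol, and that on the methyl-bearing carbon at carbon path, -52.1 kcal/mol, are about the same.

One check remains, on the level of the geometries. How do the two barriers compare there? The barrier in electronic energy above the separated molecules at B3LYP-D3(BJ)/def2-SVP in the gas phase on the methyl-bearing carbon at sulfur path, 6.4 kcal/mol, and that on the methyl-bearing carbon at carbon path, 6.5 kcal/mol, are about the same.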